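Which bonds have to be made and broken in `C[C@H:5]1[O:7][C:8](=O)[CH2:9][CH:2]=[C:3]1c1cccc([N+](=O)[O-])c1>>C/[CH:5]=[C:3](\c1cccc([N+](=O)[O-])c1)[CH:2]=[CH2:9].O=[C:8]=[O:7]`, and what margin belongs on the barrier of a further reaction of its class?

The step drawn here, read from left to right, is a retro-hetero-Diels-Alder loss of carbon dioxide from a 3,6-dihydro-2-pyranone to a diene.

The bonds to break are C9-C8 and C5-O7, both of them ring bonds of the reactant. The bonds to make are double bonds built on single bonds already present: C9-C2, C3-C5 and O7-C8 each rise to a double bond, while C2-C3 drops to a single bond. No two atoms that stand apart in the reactant become bonded.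

The reactant `C[C@H:5]1[O:7][C:8](=O)[CH2:9][CH:2]=[C:3]1c1cccc([N+](=O)[O-])c1` is a cyclic ester whose six-membered ring runs C5, O7, C8, C9, C2, C3 and back to C5. O7 is the ring oxygen of the ester group. C8 is its carbonyl carbon and carries a second oxygen outside the ring. C9 is a methylene group between C8 and C2. C2 bears one hydrogen and is joined to C3 by the double bond of the ring. C3 bears a meta-nitrophenyl group. C5 is the stereocentre of the molecule and bears a methyl group and one hydrogen besides O7 and C3.

O7 and C8 are neighbours in the ring, and each is the end of one of the two breaking bonds. With them gone, C8 leaves with both its oxygens as carbon dioxide, `O=C=O`, and the ring is open. The four carbons C9, C2, C3 and C5 stay behind as the open-chain diene `[CH2:9]=[CH:2]/[C:3](=[CH:5]/C)c1cccc([N+](=O)[O-])c1`. Its new double bonds are C9-C2, which ends in a terminal methylene group, and C3-C5, which has the methyl group and the aryl ring on the same side as drawn. C5 is no longer a stereocentre. No bond of the aryl ring, the nitro group or the methyl group changes.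

Counted from the reactant at its lowest located minimum; in this class one molecule passes through the saddle point; all at B3LYP-D3(BJ)/def2-SVP, geometries and harmonic frequencies too, as an ideal gas at 298.15 K and 1 atm. A Gibbs free energy of activation adds to the electronic barrier the changes in zero-point energy, thermal enthalpy and, times minus the temperature, entropy. The barrier goes from 37.1 kcal/mol in electronic energy to 34.6 kcal/mol in free energy: by -2.5 kcal/mol. By itself the entropy term is -0.1 kcal/mol: on one molecule's way to the saddle point, translation and nearly all rotation stay as they were. Over 491 counted reactions of the class: a median of -2.2 kcal/mol, -2.9 kcal/mol to -1.4 kcal/mol for four in five; here it lies inside that range. A margin of 0.8 kcal/mol around the electronic barrier less 2.2 kcal/mol took in at least four in five of these reactions: keep it for a further reaction. 37.1 kcal/mol less 2.2 kcal/mol leaves 34.9 kcal/mol; computed: 34.6 kcal/mol; the gap, 0.3 kcal/mol, lies inside the margin.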